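`CC(C)C[C:1]1=[C:7](C)[CH2:6][CH:3]=[CH:8][CH2:11]1`

Two ring methylene carbons, C6 and C11, are the reacting carbons of the step `CC(C)C[C:1]1=[C:7](C)[CH2:6][CH:3]=[CH:8][CH2:11]1>>CC(C)C[c:1]1[c:7](C)[cH:6][cH:3][cH:8][cH:11]1.[H][H]`. Neither bears a group other than hydrogen. The groups stand one atom away: C7, next to C6, bears a methyl group, and C1, next to C11, bears an isobutyl group, attached through the methylene carbon of that group. The other neighbours of the reacting carbons, C3 next to C6 and C8 next to C11, each bear one hydrogen and are joined to each other by a double bond. C1 and C7 are joined by a double bond as well, and these two double bonds make the reactant `CC1=C(CC(C)C)CC=CC1` a diene. As drawn, from left to right, this step is a loss of dihydrogen from a cyclohexa-1,4-diene to an arene.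

The reactant ring has six carbon atoms. Its double bonds, C1-C7 and C3-C8, are separated on each side by one methylene carbon. C6 and C11 each carry two hydrogens, and one of each pair is named here after its carbon: H6 on C6 and H11 on C11. These two are the atoms that leave. C6-H6 breaks, H11-C11 breaks and H11-H6 forms, all in the same step: two bonds break and one forms. The departing hydrogens begin on different carbons, and C6 and C11 are bonded to each other by no direct link: C7 and C1 lie between them along one way round the ring, C3 and C8 along the other. Neither the methyl group nor the isobutyl group has a bond that forms or breaks.

The products are two molecules. One is dihydrogen, `[H][H]`, made of H11 and H6. The other is the arene `C[c:7]1[cH:6][cH:3][cH:8][cH:11][c:1]1CC(C)C`, in which the same six ring carbons stay joined in the same sequence, with the methyl group on C7 and the isobutyl group on C1. C6 and C11 each keep one hydrogen, and C3 and C8 keep theirs, giving one hydrogen on each of these four ring carbons. No carbon-carbon bond of the ring is made or cut. What alters there is the drawing: two double and four single bonds in the reactant, six ring bonds drawn alike in the product.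

A bond's progress is the share made of its change in Wiberg bond order from end to end of the path; the energies, electronic, in the gas phase, at B3LYP-D3(BJ)/def2-SVP, count from the minimum at the reactant end of the path. The step has a barrier of 45.3 kcal/mol and a reaction energy of -2.7 kcal/mol. The saddle point in numbers: H11-H6 1.03 Å (bond order 0.43), H11-C11 1.51 Å (bond order 0.46) and C6-H6 1.50 Å (bond order 0.46). On the mean the three forming and breaking bonds have come 48% of their way at the saddle point; the 113 steps of its class computed alike show a median of 48%, eight of ten between 46% and 48%: this step lies at the upper edge of that span, within a point of its end. Halved at the median of their reaction energies, -2.4 kcal/mol, these steps show a median of 47% at the saddle points of the more downhill half and of 48% in the other half: within a point of each other: in this class the two halves do not part; this step is of the more downhill half. Beside two other classes computed alike, from the most downhill on, each with its median reaction energy and the median of how far the bonds have come at its saddle points: a 1,3-dipolar cycloaddition of a nitrile imine to an alkyne, 163 steps: -107.9 kcal/mol, 15%; a 1,3-shift of boron from carbon to oxygen in an alpha-boryl ketone, 65 steps: -15.1 kcal/mol, 51%; this step's class, 113 steps: -2.4 kcal/mol, 48%. On a next step of this step's class allow for 2 points to either side of the class's median: eight of ten or more of its steps lie within that.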